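`Brc1ccc([C:8]#[CH:3])cc1.C1CO[BH:5]O1`

C3-B5 and C8-H5 have to form and B5-H5 has to break in `Brc1ccc([C:8]#[CH:3])cc1.C1CO[BH:5]O1>>Brc1ccc(/[CH:8]=[CH:3]/[B:5]2OCCO2)cc1`. As drawn, from left to right, this step is a hydroboration of an alkyne by a free monomeric borane, boron and hydrogen adding to one side over four centres. Partner A is `[CH:3]#[C:8]c1ccc(Br)cc1`, which bears C3 and C8, and partner B is `[BH:5]1OCCO1`, which bears H5 and B5. C3 carries one hydrogen and C8 carries the benzene ring, with bromine para to the alkyne. Partner B is a five-membered ring of boron, two oxygens and two carbons. B5 is bonded to both ring oxygens and to H5, the hydrogen that has to move across to C8. In the product, boron stands on the carbon that carried a hydrogen, and H5 stands on the carbon that carries the ring.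

Three questions stay open from the drawing. How far has each bond come at the transition state? Which partner gives up electrons to the other? What does it cost to bend the two molecules into shape?

The bond orders are of Wiberg's kind, in the IAO basis and the charges are IAO charges, at B3LYP-D3(BJ)/def2-SVP. The optimised structure has lengths of 1.76 Å for C3-B5 and 1.70 Å for C8-H5 and 1.27 Å for B5-H5 at the transition state. Measured by bond order, C3-B5 has covered 52% of the way to its product bond order, C8-H5 has covered 17% of the way to its product bond order and B5-H5 has covered 31% of the way to its product bond order. In the calculation, C3-B5 is further along than C8-H5 at the transition state. On average the three forming and breaking bonds stand at 33% of their change in bond order at the transition state, and the transition state is early. The path has a single stage.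

Now the flow of electrons. Across the two molecules, partner A has given up 0.21 e of charge at the transition state, and partner B has taken up 0.21 e of charge at the transition state. At the carbon bearing the ring, the computed values are a charge of -0.03 e on C8 at the reactant end of the path and a charge of 0.12 e on C8 at the transition state.

Next comes the energy. The setting, unless another is named: electronic energy with zero-point energy, ωB97M-V/def2-TZVP//B3LYP-D3(BJ)/def2-SVP, the gas phase, with a barrier measured from the separated molecules. How high is the climb? The calculation puts the step at a 34.9 kcal/mol barrier above the separated molecules, in electronic energy with zero-point energy at ωB97M-V/def2-TZVP//B3LYP-D3(BJ)/def2-SVP in the gas phase. For the cost of bending each molecule, the computed result is that the electronic distortion energy of partner A at B3LYP-D3(BJ)/def2-SVP in the gas phase, 9.8 kcal/mol, is smaller than that of partner B, 26.9 kcal/mol. The 9.8 kcal/mol of electronic energy to distort partner A, the 26.9 kcal/mol of electronic energy to distort partner B and the electronic interaction energy of -3.8 kcal/mol between them add up to the barrier of 32.9 kcal/mol in electronic energy above the separated molecules at B3LYP-D3(BJ)/def2-SVP in the gas phase. Where does the step end? The calculation gives a -46.6 kcal/mol reaction energy between the separate, relaxed molecules of the two sides, in electronic energy with zero-point energy at ωB97M-V/def2-TZVP//B3LYP-D3(BJ)/def2-SVP in the gas phase.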